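Two bonds have to be made and one has to be broken in the reaction on the board today: `Clc1ccc([C:6]#[C:9][CH2:5][B:3]2OCCO2)cc1.[CH2:8]=[O:7]>>Clc1ccc([C:6](=[C:9]=[CH2:5])[CH2:8][O:7][B:3]2OCCO2)cc1`. C6-C8 forms, B3-O7 forms, and C5-B3 breaks.

As drawn, from left to right, this step is a propargylboration of an aldehyde, in which the far end of the triple bond takes the carbonyl carbon over a ring of six.

Now read the left-hand side with me. C6 carries the chlorophenyl ring and is triply bonded to C9. C9 is bonded to the methylene carbon C5, and C5 carries B3. B3 sits in a five-membered ring with two oxygen atoms and two carbon atoms. The other reactant is `[CH2:8]=[O:7]`, with C8 doubly bonded to O7.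

Then the right-hand side. C6 now carries the chlorophenyl ring, C8 and C9. O7 is bonded to both C8 and B3, and the five-membered ring stays on B3. C9-C5 rises to a double bond. O7-C8 drops to a single bond. C6-C9 is drawn triple on the left and double on the right. Walk round the reacting atoms yourself: B3 to O7, O7 to C8, C8 to C6, C6 to C9, C9 to C5, and C5 back to B3.

You need two conventions for the path. The setting, unless another is named: electronic energy, B3LYP-D3(BJ)/def2-SVP, the gas phase, with a barrier measured from the complex of the two partners. By bond order is meant the Wiberg bond order in the IAO basis, by charge the IAO charge.

Keep your eyes on C6-C8, B3-O7 and C5-B3. 1% of the way along the stretch of the path in which the bonds change, the electronic energy at B3LYP-D3(BJ)/def2-SVP in the gas phase lies 3.1 kcal/mol above the complex of the two partners; C6-C8 measures 2.89 Å (bond order 0.02), B3-O7 measures 2.22 Å (0.16), C5-B3 measures 1.60 Å (0.91).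

Where does the transition state lie? The transition state is reached at 60% of the stretch of the path in which the bonds change.

And is that early or late? Early or late is judged here by the bond orders: on average the three forming and breaking bonds have come 42% of their way at the transition state (early under 40%, late over 60%), which makes it central; the place on the way, in per cent of the stretch, is a second measure.

How high is the climb to that point? The calculation gives a barrier that comes to 9.2 kcal/mol above the complex of the two partners, in electronic energy at B3LYP-D3(BJ)/def2-SVP in the gas phase. Beside it stands a barrier that comes to 10.8 kcal/mol above the complex of the two partners, in electronic energy at ωB97M-V/def2-TZVP//B3LYP-D3(BJ)/def2-SVP in the gas phase.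

Do the bonds change together or one after the other? Along the path B3-O7 changes before C6-C8, and along the path C5-B3 lags behind B3-O7. Along the path C6-C8 and C5-B3 change together. The path runs in one stage.

And where does each bond reach the middle of its change? B3-O7 reaches half of its change at 41% of the stretch of the path in which the bonds change; C6-C8 reaches half of its change at 68% of that stretch; C5-B3 reaches half of its change at 70% of that stretch.

How do the three bonds stand against each other at the transition state? At the transition state, B3-O7 is further along than C6-C8, and at the transition state, C5-B3 is less advanced than B3-O7. At the transition state, C5-B3 and C6-C8 are about equally far along.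

Now take C6-C8, B3-O7 and C5-B3 once more. 99% of the way along the stretch of the path in which the bonds change, the electronic energy at B3LYP-D3(BJ)/def2-SVP in the gas phase lies 18.2 kcal/mol below the complex of the two partners; C6-C8 measures 1.56 Å (bond order 0.92), B3-O7 measures 1.36 Å (1.09), C5-B3 measures 2.45 Å (0.08).

From the point at 99% of that stretch the energy has 19.3 kcal/mol yet to fall to the minimum at the product end of the path. The step has a reaction energy of -37.5 kcal/mol between the minima at the two ends of the path, in electronic energy at B3LYP-D3(BJ)/def2-SVP in the gas phase.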